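Notes to self, starting with what hangs on the atoms that matter in `C[O:5][C@H:1](N)[C@H:2]1N[CH2:4]1>>C[O:5][C@H:2]1N[CH2:4][C@H:1]1N`: C1 is an open-chain carbon carrying O5 of a methoxy group, an amino group and one hydrogen, and its fourth bond goes to C2. C2 is a ring carbon with one hydrogen, C4 is a methylene carbon, and the third ring member is an unlabelled nitrogen bearing a hydrogen, so C2, C4 and that nitrogen make a three-membered ring. Both sides of the arrow are neutral and share one formula. A carbon-carbon bond forms, a carbon-oxygen bond forms, a carbon-carbon bond breaks and a carbon-oxygen bond breaks: this step and the other members of its class, steps that start from one molecule, taken from two public data sets and computed anew, share this pattern of bonds. The sorting looks at the changing bonds and at which of them share an atom, at nothing beyond in the molecule; the members hold up to 10 non-hydrogen atoms. In this molecule, C2-C4 breaks, so the three-membered ring opens along its carbon-carbon edge. C1-O5 breaks, and the methoxy group leaves C1. C1-C4 forms and C2-O5 forms in the same step. New in the product is a four-membered ring of C1, C2, C4 and the nitrogen: C1 bears the amino group and is bonded to the methylene carbon C4, and C2 bears the methoxy group and stands next to the nitrogen. At the saddle point, the reacting atoms C1, C2, C4 and O5 form a ring of four atoms. Electronic energies in the gas phase, barriers from the minimum at the reactant end of the path; both levels on geometries from B3LYP-D3(BJ)/def2-SVP. At B3LYP-D3(BJ)/def2-SVP this step's barrier is 79.5 kcal/mol, at ωB97M-V/def2-TZVP 86.2 kcal/mol: a move by +6.7 kcal/mol. For that change the class's median is +4.9 kcal/mol over 95 steps computed alike; eight of ten lie between +1.5 kcal/mol and +8.1 kcal/mol; this step lies inside that span. What carries over to a next step computed alike is the barrier at B3LYP-D3(BJ)/def2-SVP plus the class's median, with an allowance of 3.4 kcal/mol, as an estimate of the barrier at ωB97M-V/def2-TZVP: it held in eight of ten or more of these steps. Taken as it is, this step's barrier at B3LYP-D3(BJ)/def2-SVP misses the one at ωB97M-V/def2-TZVP by 6.7 kcal/mol; with the median added it reads 84.4 kcal/mol and misses by 1.8 kcal/mol: within the allowance. This step belongs to the 95 steps counted.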